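Start with what the drawing puts on and next to the reacting atoms: `C1CO[B:9]([CH2:3][CH:2]=[CH2:6])O1.CC[CH:5]=[O:7]>>CC[C@H:5]([CH2:6][CH:2]=[CH2:3])[O:7][B:9]1OCCO1`. As drawn, from left to right, this step is an allylboration of an aldehyde.

Take the boron compound. B9 stands in a five-membered ring made of boron, two oxygens and two methylene carbons, so it carries two ring oxygens and one carbon substituent, the allyl group. That group is attached through C3, a methylene carbon. Next to C3 stands C2, a carbon with one hydrogen, and C2 is double-bonded to C6, the terminal methylene. In the aldehyde, C5 carries one hydrogen and an ethyl group and is double-bonded to O7. Neither the ring on boron nor the ethyl group has a bond that changes in this step.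

Now the bonds. C6-C5 forms, joining the terminal carbon of the allyl group to the carbonyl carbon. B9-O7 forms, joining boron to the aldehyde oxygen. C3-B9 breaks, and the allyl group leaves boron. Inside that group, C2-C3 rises to a double bond and C6-C2 drops to a single bond. O7-C5 drops to a single bond. At the saddle point, the reacting atoms B9, C3, C2, C6, C5 and O7 form a ring of six atoms, in a boat shape.

In the product, C5 bears the ethyl group, one hydrogen, O7 and C6, with its configuration drawn as a defined stereocentre. C2 and C3 now make up a terminal alkene, and B9 bears three oxygens: O7 and its two ring oxygens.

Electronic energies in the gas phase, barriers from the separated molecules; both levels on geometries from B3LYP-D3(BJ)/def2-SVP. The barrier of this step: 6.6 kcal/mol at B3LYP-D3(BJ)/def2-SVP; 12.0 kcal/mol at ωB97M-V/def2-TZVP; the move, +5.4 kcal/mol. Among the 56 steps of its class computed alike the median move is +7.0 kcal/mol; between +5.5 kcal/mol and +8.9 kcal/mol lie eight of ten: this step lies under the lower end of that span. What to allow for on a next step of this class computed alike: 1.9 kcal/mol around the barrier at B3LYP-D3(BJ)/def2-SVP with the class's median added, as in eight of ten or more of these steps. Tried on this step: 13.6 kcal/mol expected, 12.0 kcal/mol found at ωB97M-V/def2-TZVP: off by 1.6 kcal/mol, inside the allowance.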